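How close can a forecast from the structures alone come to the barrier and the transition state of this step?

Let us begin with what the forecaster had in hand. It saw the structures, the bonds that change, the level, the medium and the question. It saw no number of the calculation: no energy, no length, no bond order. Here is the step as drawn: `c1coc(-[c:9]2cc[c:2]([O:7][CH2:1][CH:8]=[CH2:4])[cH:5][cH:10]2)c1>>C1=C[C:9](c2ccco2)=[CH:10][C@H:5]([CH2:4][CH:8]=[CH2:1])[C:2]1=[O:7]`. The step drawn here, read from left to right, is a Claisen-type [3,3]-sigmatropic rearrangement of an allyl vinyl or allyl aryl ether, sulfide or amine.

Now read the drawing slowly. In the reactant a benzene ring carries a furan ring at C9, and across the ring from C9 stands C2, which bears the ether oxygen O7. From O7 runs an allyl chain: C1, then C8, then the terminal carbon C4. C5 is a ring neighbour of C2. In the product C5 has become a saturated carbon carrying the allyl chain, now attached through C4, and C2 carries a carbonyl group. So C5-C4 forms and O7-C1 breaks. Around them C2-O7 rises to a double bond, C1-C8 rises to a double bond and C8-C4 drops to a single bond. The six atoms O7, C2, C5, C4, C8 and C1 make up the ring of the transition state. Its shape is a boat: the six lie roughly as in the boat form of cyclohexane, not as in its chair form.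

From here the forecaster reasoned about the cost. The step would sacrifice the intact benzene ring of the reactant, and that loss should make the climb a hard one. The forecaster argued that a boat would suffer from eclipsing and from poorer overlap across the ring. The boat barrier should therefore sit above the chair value. It judged the furyl group too remote from C5 and C4 to change the picture much. The forecaster guessed a figure for the barrier on these lines.

Then it turned to the geometry. The forecaster reasoned that a bond to oxygen would break ahead of a carbon-carbon bond forming. O7-C1 should be clearly stretched at the saddle point, and C5-C4 should still be a partial contact. The forecaster guessed a figure for each of the two distances. The forecaster concluded that the transition state would be central.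

Now to the calculation, one question at a time. How high is the climb? One convention serves for everything that comes: unless the sentence names something else, read every energy as electronic energy at ωB97M-V/def2-TZVP on geometries from B3LYP-D3(BJ)/def2-SVP in the gas phase and every barrier as measured from the reactant at its lowest located minimum. One set of structures, the saddle point and the minima on both sides as optimised at B3LYP-D3(BJ)/def2-SVP, gives a barrier in electronic energy above the reactant at its lowest located minimum in the gas phase of 37.4 kcal/mol at B3LYP-D3(BJ)/def2-SVP, 35.9 kcal/mol at B3LYP-D3(BJ)/6-31G(d), 47.1 kcal/mol at M06-2X/6-31G(d), 42.7 kcal/mol at ωB97X-D/6-311+G(d,p) and 44.9 kcal/mol at ωB97M-V/def2-TZVP. The blind forecast of 39.0 kcal/mol for the barrier in electronic energy above the reactant at its lowest located minimum at ωB97M-V/def2-TZVP//B3LYP-D3(BJ)/def2-SVP in the gas phase proved 5.9 kcal/mol too low. The step as a whole comes with a reaction energy that comes to 9.2 kcal/mol between the reactant and the product, each at its lowest located minimum, in electronic energy at ωB97M-V/def2-TZVP//B3LYP-D3(BJ)/def2-SVP in the gas phase.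

Next, the two bonds that the drawing singles out. The breaking bond starts from O7-C1 measuring 1.42 Å at the reactant end of the path, and next comes O7-C1 measuring 2.24 Å at the transition state. The forecast of 2.05 Å for O7-C1 proved 0.19 Å too short. The forming bond ends the path with C5-C4 measuring 1.57 Å at the product end of the path, and the saddle point has C5-C4 measuring 2.30 Å at the transition state. The forecast of 2.25 Å for C5-C4 proved 0.05 Å too short, which counts as a hit.

What do the electrons do meanwhile? A word on the yardstick: the bond orders are of Wiberg's kind, in the IAO basis and the charges are IAO charges, at B3LYP-D3(BJ)/def2-SVP. The reacting pair shows a C5-C4 bond order of 0.32 at the transition state and an O7-C1 bond order of 0.23. Around the ring of six, the calculation also has a C2-O7 bond order of 1.49 and a C1-C8 bond order of 1.54. On the ether oxygen we can compare two points: O7 with a charge of -0.33 e at the reactant end of the path and O7 with a charge of -0.46 e at the transition state. Its departing partner offers the same comparison, with C1 with a charge of -0.04 e at the reactant end of the path and C1 with a charge of -0.17 e at the transition state.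

The motion that carries the molecule across belongs to a single imaginary frequency of 315i cm-1. C5-C4 makes up 57% of the stretching of the two forming and breaking bonds in the imaginary mode, and O7-C1 makes up 43% of the stretching of the two forming and breaking bonds in the imaginary mode. Along the path the bonds change in one stage.

That leaves the position of the saddle point on the path. C5-C4 stands at 34% of its change in bond order at the transition state, and O7-C1 stands at 76% of its change in bond order. The two forming and breaking bonds have made 55% of their change in bond order on average. The blind forecast that the transition state would be central holds: the saddle point is central.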